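`C[C:2](C)=[CH:3][N+](=O)[O-].Fc1ccc([C:1](=[O:10])[O:6][OH:9])cc1>>C[C:2]1(C)[C@@H:3]([N+](=O)[O-])[O:9]1.Fc1ccc([C:1]([OH:10])=[O:6])cc1`

`C[C:2](C)=[CH:3]F.Fc1ccc([C:1](=[O:10])[O:6][OH:9])cc1>>C[C:2]1(C)[C@H:3](F)[O:9]1.Fc1ccc([C:1]([OH:10])=[O:6])cc1`

One class holds both reactions shown: taken from left to right as drawn, either one is an epoxidation of an alkene by a peracid (the Prilezhaev reaction).

One thing separates the two drawings: the nitro member has a nitro group on C3 where the fluoro member has a fluorine atom. On the left-hand side of each reaction stand an alkene and a peracid. The alkene has its double bond between C2 and C3, with two methyl groups on C2 and, on C3, one hydrogen beside the varied group. The peracid is the same molecule in both reactions: a para-fluorophenyl ring carrying C1, which bears O10 as its carbonyl oxygen and also O6; O6 is joined to O9, and O9 holds H9. On the right-hand side stand an epoxide and para-fluorobenzoic acid. The epoxide is a three-membered ring of two carbons and one oxygen. Three bonds form: C2-O9, C3-O9 and H9-O10. Two break: O9-H9 and O9-O6. C2-C3 drops to a single bond, C1-O10 drops to a single bond, and O6-C1 rises to a double bond. The varied group stands directly on C3, an atom whose bonds change: the nitrogen of the nitro group in the nitro member, the fluorine itself in the fluoro member. On the left-hand side C3 is a carbon of the double bond; on the right-hand side it is a ring carbon of the epoxide, bonded to O9.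

Both reaction energies are defined alike: the difference between the separate, relaxed molecules of the two sides, with the left-hand side subtracted; only the level changes; the reaction energies stay electronic and in the gas phase; structures are not part of the comparison: reactants and products are those optimised at B3LYP-D3(BJ)/def2-SVP for both levels; lower means more negative or less positive, and a lower member is named only where the two differ by more than 1.0 kcal/mol.

Taken at B3LYP-D3(BJ)/def2-SVP, the reaction energy is -50.0 kcal/mol in the nitro member's case and -56.3 kcal/mol in the fluoro member's: a difference of 6.3 kcal/mol, and the fluoro member lies lower.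

The reaction energies at B3LYP-D3(BJ)/def2-TZVP are -46.8 kcal/mol (the nitro member) and -53.0 kcal/mol (the fluoro member): a difference of 6.2 kcal/mol, and the fluoro member lies lower.

The difference, the fluoro member's reaction energy less the nitro member's, is what a formal exchange would cost or give: the fluoro member's reaction forwards together with the nitro member's backwards.

On going from B3LYP-D3(BJ)/def2-SVP to B3LYP-D3(BJ)/def2-TZVP the reaction energy of the nitro member shifts by +3.2 kcal/mol, the one of the fluoro member by +3.3 kcal/mol: the difference goes from -6.3 kcal/mol to -6.2 kcal/mol, a change of 0.1 kcal/mol.

For this class the count runs over 756 pairs, which draw on 492 reactions: a pair's difference changes by a median of 0.2 kcal/mol, against 2.8 kcal/mol for a reaction energy alone, both as sizes; in eight pairs out of ten the change is 0.5 kcal/mol or less; 418 pairs can be ranked at B3LYP-D3(BJ)/def2-SVP, and at B3LYP-D3(BJ)/def2-TZVP the ranking is unchanged in 401, reversed in none and lost, as too close, in 17; the pairs counted for the class include this pair.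

In the case of one more pair from this class, take the difference as it stands at B3LYP-D3(BJ)/def2-SVP and use that value at B3LYP-D3(BJ)/def2-TZVP: eight pairs out of ten stay within 0.5 kcal/mol; in 401 of the 418 ranked pairs the lower member stays the same; one reaction energy alone shifts by 2.8 kcal/mol in the median, at least double the 0.2 kcal/mol of a difference; what is measured is the change of level, not the error of either level.

This pair: a change of 0.1 kcal/mol in the difference, within the 0.5 kcal/mol that covers eight pairs in ten; and the fluoro member keeps the lower reaction energy from B3LYP-D3(BJ)/def2-SVP to B3LYP-D3(BJ)/def2-TZVP.

How often such an estimate holds was counted on some computed cases of the class; for further cases it may hold less often.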